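The ring in which the bonds change holds five atoms of `CC[C:2]#[N+:7][O-:3].C1CC1[C:9]#[CH:5]>>CC[c:2]1[n:7][o:3][cH:5][c:9]1C1CC1`: C2, N7 and O3 from one partner, C9 and C5 from the other. In `CC[C:2]#[N+:7][O-:3]`, C2 bears the ethyl group and a triple bond to N7; N7 carries the positive formal charge and O3, bonded to it, the negative one. In `C1CC1[C:9]#[CH:5]`, C9 bears the cyclopropyl group and a triple bond to C5, and C5 bears a hydrogen.

As drawn, from left to right, this step is a 1,3-dipolar cycloaddition of a nitrile oxide to an alkyne.

Two bonds form. C2-C9 links the carbon of the one partner to the alkyne carbon that bears the cyclopropyl group, and O3-C5 links the oxygen to the alkyne carbon that bears the hydrogen. The bonds C2-N7, N7-O3 and C9-C5 are drawn on both sides of the arrow and stand in the ring of `CC[c:2]1[n:7][o:3][cH:5][c:9]1C1CC1`, where the ethyl group stays on C2 and the cyclopropyl group on C9. This structure as drawn has no formal charges.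

From here on, the level is B3LYP-D3(BJ)/def2-SVP in the gas phase, the energies are given in electronic energy and a barrier is counted from the complex of the two partners, unless something else is named. Throughout, the bond orders are of Wiberg's kind, in the IAO basis.

The pairs to look at are C2 with C9 and O3 with C5. 25% of the way along the stretch of the path in which the bonds change, the electronic energy at B3LYP-D3(BJ)/def2-SVP in the gas phase lies 18.1 kcal/mol above the complex of the two partners; C2-C9 measures 2.25 Å (bond order 0.26), O3-C5 measures 2.28 Å (0.22).

Where on the path does the transition state lie? 25% of the stretch of the path in which the bonds change lies before the transition state.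

How far have the bond changes come at the transition state? Judged by how far the bond changes have come at the transition state, 20% on average (under 40% early, over 60% late), the transition state is early; the per cent of the stretch says where it lies on the way, which is another measure.

How high is the barrier? The climb comes out as a barrier of 18.1 kcal/mol in electronic energy above the complex of the two partners at B3LYP-D3(BJ)/def2-SVP in the gas phase. Beside it stands a barrier of 20.9 kcal/mol in electronic energy above the complex of the two partners at ωB97M-V/def2-TZVP//B3LYP-D3(BJ)/def2-SVP in the gas phase.

Then the bonds to look at are C2-C9 and O3-C5. 74% of the way along the stretch of the path in which the bonds change, the electronic energy at B3LYP-D3(BJ)/def2-SVP in the gas phase lies 26.2 kcal/mol below the complex of the two partners; C2-C9 measures 1.65 Å (bond order 0.97), O3-C5 measures 1.79 Å (0.82).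

The path goes on beyond the point at 74% of that stretch: the energy there is still 47.3 kcal/mol above the minimum at the product end of the path. The step has a -73.5 kcal/mol reaction energy in electronic energy between the minima at the two ends of the path at B3LYP-D3(BJ)/def2-SVP in the gas phase.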